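What does this step do at its atoms, and where does its barrier stand among steps of its kind?

Let us begin with the groups around the reacting atoms in the drawing: `CC(C)=[C:7]1[O:1][C:5](=O)[C@H:8]1C(=O)C(F)(F)F>>CC(C)=[C:7]=[CH:8]C(=O)C(F)(F)F.O=[C:5]=[O:1]`.

As drawn, from left to right, this step is a loss of carbon dioxide from a 4-alkylidene beta-lactone to an allene.

Take the reactant patiently, atom by atom. Its ring has four members: C7, O1, C5 and C8. C7 carries a double bond out of the ring to a carbon with two methyl groups. O1 links C7 to C5, and C5 is a carbonyl carbon with its oxygen outside the ring. C8 is the stereocentre of the ring, and it carries one hydrogen and a carbonyl group that bears a trifluoromethyl group.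

Two bonds break, C8-C5 and O1-C7, and the ring opens in two places. C8-C7 rises to a double bond. C7 now bears two double bonds, and C8 bears its hydrogen, the carbonyl group and the double bond to C7. C5-O1 rises to a double bond, and C5 now stands between two double-bonded oxygens as carbon dioxide.

On geometries from B3LYP-D3(BJ)/def2-SVP throughout: electronic energies in the gas phase, with barriers from the reactant at its lowest located minimum.

-0.9 kcal/mol: by so much this step's barrier moves from B3LYP/def2-SVP, 38.4 kcal/mol, to B3LYP-D3(BJ)/def2-SVP, 37.5 kcal/mol.

For that change the class's median is -0.8 kcal/mol over 60 steps computed alike; eight of ten lie between -1.4 kcal/mol and -0.4 kcal/mol; this step lies inside that span.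

Take the barrier at B3LYP/def2-SVP of a next step computed alike and add the median of its class; the barrier at B3LYP-D3(BJ)/def2-SVP should lie within 0.6 kcal/mol of that: of the steps counted, eight of ten or more bear that out.

For this step the sum of 38.4 kcal/mol and the median is 37.6 kcal/mol; the barrier at B3LYP-D3(BJ)/def2-SVP is 37.5 kcal/mol, 0.1 kcal/mol away, within the allowance; without the median the distance is 0.9 kcal/mol.

This step belongs to the 60 steps counted.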